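What sits on the reacting atoms of `C[Si](C)(C)O[C@H]1C[C@H:1]2[CH:7]=[N:2][C@@H:5]1[N:9]=[N:4]2>>C[Si](C)(C)O[C@H]1C[CH:1]=[CH:7][N:2]=[CH:5]1.[N:4]#[N:9]`? C1 and C5 are the two bridgeheads of the bicycle, and each carries a hydrogen. C1 is bound to N4, to C7 and to a methylene carbon. C5 is bound to N9, to N2 and to the carbon that bears the trimethylsilyloxy group. Three bridges of two atoms each join the bridgeheads: N4 with N9, C7 with N2, and the methylene carbon with the silyloxy-bearing carbon. What must change? C1-N4 and N9-C5 break. C1-C7 rises to a double bond, C5-N2 rises to a double bond, N2-C7 drops to a single bond, and N4-N9 becomes the triple bond of the departing dinitrogen. The ring left behind has six atoms. The step drawn here, read from left to right, is a retro-Diels-Alder loss of dinitrogen from the bicyclic adduct of an azine and an alkene.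

What could be said from the drawing alone? The forecaster reasoned that relief of the bicyclic frame should help the loss of dinitrogen. It reasoned that the unsaturation beside the breaking bonds should ease the transition state as well. The forecaster argued that a nitrogen triple bond and new conjugated pi bonds should outweigh two weak carbon-nitrogen single bonds and a nitrogen-nitrogen double bond. It expected the release of a second molecule to push the reaction energy further down, but that premise is mistaken: the gain is one of entropy, which lowers the free energy and not the electronic energy being forecast.

Two things have to be known: where the saddle point stands and where the products lie. The energies need a convention: unless the sentence names something else, read every energy as electronic energy at ωB97M-V/def2-TZVP on geometries from B3LYP-D3(BJ)/def2-SVP in the gas phase and every barrier as measured from the reactant at its lowest located minimum.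

How high, then, is the saddle point? The calculation finds a barrier that comes to 10.6 kcal/mol in electronic energy above the reactant at its lowest located minimum at ωB97M-V/def2-TZVP//B3LYP-D3(BJ)/def2-SVP in the gas phase. The blind forecast of 28.0 kcal/mol for the barrier in electronic energy above the reactant at its lowest located minimum at ωB97M-V/def2-TZVP//B3LYP-D3(BJ)/def2-SVP in the gas phase was 17.4 kcal/mol too high.

Is that one number the barrier? It is a bare electronic energy, and each other kind of energy has to be asked about in turn. Zero-point energy comes next, with a barrier that comes to 8.8 kcal/mol in electronic energy with zero-point energy above the reactant at its lowest located minimum at ωB97M-V/def2-TZVP//B3LYP-D3(BJ)/def2-SVP in the gas phase. Enthalpy brings a barrier that comes to 9.0 kcal/mol in enthalpy above the reactant at its lowest located minimum at ωB97M-V/def2-TZVP//B3LYP-D3(BJ)/def2-SVP in the gas phase. The free energy of activation is the free-energy difference between the saddle point and the reactant, the quantity that enters the rate of the step. Here the computed value is a barrier that comes to 8.6 kcal/mol in free energy (harmonic, 1 atm) above the reactant at its lowest located minimum at ωB97M-V/def2-TZVP//B3LYP-D3(BJ)/def2-SVP in the gas phase. For the low modes the figure is a barrier that comes to 8.6 kcal/mol in free energy (low modes after Grimme, 1 atm) above the reactant at its lowest located minimum at ωB97M-V/def2-TZVP//B3LYP-D3(BJ)/def2-SVP in the gas phase. And the standard state? There the calculation has a barrier that comes to 8.6 kcal/mol in free energy (harmonic, 1 M) above the reactant at its lowest located minimum at ωB97M-V/def2-TZVP//B3LYP-D3(BJ)/def2-SVP in the gas phase and a barrier that comes to 8.6 kcal/mol in free energy (low modes after Grimme, 1 M) above the reactant at its lowest located minimum at ωB97M-V/def2-TZVP//B3LYP-D3(BJ)/def2-SVP in the gas phase.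

A sceptic then asks how much rests on the chosen method, with the structures left untouched. The barrier in electronic energy above the reactant at its lowest located minimum in the gas phase, always with the saddle point and the minima on both sides as optimised at B3LYP-D3(BJ)/def2-SVP, comes to 7.4 kcal/mol at B3LYP-D3(BJ)/def2-SVP, 7.0 kcal/mol at B3LYP/6-31G(d), 11.2 kcal/mol at ωB97X-D/6-311+G(d,p), 12.4 kcal/mol at ωB97X-D/def2-SVP and 10.6 kcal/mol at ωB97M-V/def2-TZVP. Each of these can be held against the level that made the geometries. With B3LYP-D3(BJ)/def2-SVP as the reference, B3LYP/6-31G(d)//B3LYP-D3(BJ)/def2-SVP moves the barrier, counted from the reactant at its lowest located minimum, by no more than 0.4 kcal/mol, in electronic energy in the gas phase: the two values count as about the same. With B3LYP-D3(BJ)/def2-SVP as the reference, ωB97X-D/6-311+G(d,p)//B3LYP-D3(BJ)/def2-SVP gives a barrier, counted from the reactant at its lowest located minimum, that is 3.8 kcal/mol higher, in electronic energy in the gas phase. With B3LYP-D3(BJ)/def2-SVP as the reference, ωB97X-D/def2-SVP//B3LYP-D3(BJ)/def2-SVP gives a barrier, counted from the reactant at its lowest located minimum, that is 5.0 kcal/mol higher, in electronic energy in the gas phase.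

Where does the step lead? The path has a reaction energy that comes to -31.8 kcal/mol in electronic energy between the minima at the two ends of the path at B3LYP-D3(BJ)/def2-SVP in the gas phase. It also has a reaction energy that comes to -34.4 kcal/mol in electronic energy between the minima at the two ends of the path at ωB97M-V/def2-TZVP//B3LYP-D3(BJ)/def2-SVP in the gas phase. The products show a reaction energy that comes to -34.7 kcal/mol in electronic energy between the separate, relaxed molecules of the two sides at ωB97M-V/def2-TZVP//B3LYP-D3(BJ)/def2-SVP in the gas phase. The blind forecast of -45.0 kcal/mol for the reaction energy in electronic energy between the separate, relaxed molecules of the two sides at ωB97M-V/def2-TZVP//B3LYP-D3(BJ)/def2-SVP in the gas phase was 10.3 kcal/mol too low.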